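The bonds to make and to change can be read off `O=[C:4]=[CH:7]Cl.C1COC([CH:5]=[O:8])O1>>O=[C:4]1[C@H:7](Cl)[C@H:5](C2OCCO2)[O:8]1`: C7-C5 and C4-O8 are the two new bonds, and C7-C4 and C5-O8 each drop to a single bond. The step drawn here, read from left to right, is a [2+2] cycloaddition of a ketene with a carbonyl compound to a beta-lactone.

One molecule is chloroketene, `O=[C:4]=[CH:7]Cl`. Its middle carbon, C4, carries a double bond to its own oxygen and a double bond to C7. C7 is the end carbon of the ketene and bears one chlorine and one hydrogen. The other molecule is an aldehyde, `[O:8]=[CH:5]C1OCCO1`. Its carbonyl carbon, C5, is double-bonded to O8 and bears one hydrogen and a dioxolane ring. That ring has five members, two oxygens and three carbons, and it is attached to C5 through the carbon that stands between the two ring oxygens. This carbon carries one hydrogen of its own.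

C7-C5 joins the chlorine-bearing carbon of the ketene to the aldehyde carbon. C4-O8 joins the middle carbon of the ketene to the aldehyde oxygen. No bond is lost outright in this drawing.

The product holds a new four-membered ring, made up of C4, C7, C5 and O8 in that order. C4 now bears its carbonyl oxygen and O8, C7 bears chlorine and hydrogen, and C5 bears hydrogen and the intact dioxolane ring. C7 and C5 are both stereocentres in the product as drawn.

Both barriers are electronic energies in the gas phase, counted from the separated molecules, on geometries from B3LYP-D3(BJ)/def2-SVP. This step's barrier reads 10.0 kcal/mol at B3LYP-D3(BJ)/def2-SVP and 13.4 kcal/mol at B3LYP-D3(BJ)/def2-TZVP, a move by +3.4 kcal/mol. Among the 357 steps of its class computed alike the median move is +3.0 kcal/mol; between +2.2 kcal/mol and +4.1 kcal/mol lie eight of ten: this step lies inside that span. For a next step of this class computed alike: add the class's median to the barrier at B3LYP-D3(BJ)/def2-SVP and allow for 1.1 kcal/mol: so near the sum came to the barrier at B3LYP-D3(BJ)/def2-TZVP in eight of ten or more of these steps. For this step the sum is 13.0 kcal/mol and the barrier at B3LYP-D3(BJ)/def2-TZVP 13.4 kcal/mol: 0.4 kcal/mol apart, within the allowance.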